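How high is the barrier to turning the amide in this molecule? Here is the drawing: `[CH2:4]1[N:5]([C:2](=[O:3])[C@H:1](C[C@]2(C)C(NC(N2)=O)=O)C(C)C)[CH2:6]CN(C1)c1cc(Cl)cc(c1)Cl`. The motion is a turn around the bond from carbon to nitrogen of a tertiary amide. Read outward from the carbonyl carbon C2, which carries O3, C1 and N5. C1 holds a hydrogen, an isopropyl group and a methylene arm, and that arm runs to a hydantoin ring whose attachment carbon also bears a methyl group. N5 belongs to a piperazine ring, and the far nitrogen of that ring bears a dichlorophenyl group. C4 and C6 are the ring methylenes bonded to N5, and each sits on a different flank of it. Structures and energies come from a neural network potential, OrbMol v2. The drawing leaves several things open. Which ring methylene faces O3 at each end of the turn? How far does C2-N5 stretch on the way round? Does N5 fold into a pyramid at the top, and does the carbonyl answer? Where does the end lie against the start?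

Take the ends of the turn first. In the first minimum C4 stands on the side of O3, and in the second minimum C6 does. The dihedral angle O3-C2-N5-C6 runs from about -170° in the first minimum to 69° in the transition structure and to about 10° in the second minimum. The torsion angle O3-C2-N5-C4 passes from about -10° through -56° at the saddle to about 170°. At the saddle point both groups on N5 lean toward O3, one on each face of the carbonyl plane. Then the bonds around the axis. C2-N5 passes from 1.37 Å through 1.44 Å at the transition state to 1.37 Å. OrbMol v2 aims to copy ωB97M-V in def2-TZVPD. The angle sum at N5 is 357° in the first minimum, about 335° at the saddle and 358° in the second minimum. C2-O3 runs from 1.22 Å through 1.20 Å at the saddle point to 1.22 Å. At the saddle point C2-C1 stands at 1.52 Å; it is 1.53 Å in the first minimum and 1.52 Å in the second minimum.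

That leaves the energies. Gas-phase electronic energy is meant, counted from the starting form. The turn passes through a saddle point 19.7 kcal/mol above the start. The barrier rests on a single starting conformer. Counted from the start, the final form is 2.5 kcal/mol higher. The second minimum faces a barrier of 17.2 kcal/mol for the way back. Only one of the two paths over the top was followed.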